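Read the two sides as drawn: `O[C@H]1[C@@H](O[C@@H]([C@H]1F)CO)n1cnc2c1[n:2]c[nH]c2=O.c1c(ccc(F)c1)[CH2:3][Br:1]>>Fc1ccc([CH2:3][n+:2]2c[nH]c(=O)c3ncn(c23)[C@H]2[C@@H]([C@H](F)[C@H](O2)CO)O)cc1.[Br-:1]`. N2 is a ring nitrogen of the substrate, in the six-membered ring that carries the carbonyl group, and it bears no hydrogen in the reactant. Its neighbours are a ring carbon with one hydrogen, next to the ring nitrogen that bears hydrogen, and a ring-fusion carbon bonded to the nitrogen that holds the fluorinated sugar ring. In the fluorobenzyl bromide, C3 is a methylene carbon between Br1 and a benzene ring, which carries fluorine opposite C3. N2-C3 forms and C3-Br1 breaks. In the product N2 bears a formal positive charge and Br1 is bromide.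

The change drawn is a substitution of halide by the ring nitrogen of a pyridine-type heteroarene.

How high is the barrier of this step, and how many numbers answer that?

Which energies come next? Gas-phase electronic energy is meant, counted from the isolated molecules, unless said otherwise. The origin of geometries and energies is OrbMol v2 (a neural network potential). In this setting the step has a barrier that comes to 25.7 kcal/mol in electronic energy above the separated molecules. The path started from one initial conformer.

What does the kind of energy change? The next kind here is free energy, with a special handling of soft vibrations. In the treatment after Grimme, each vibration's entropy lies between that of a harmonic oscillator and that of a free rotor, the softer the vibration, the closer to the rotor, while zero-point energy and enthalpy stay harmonic. The step then has a barrier that comes to 41.2 kcal/mol in free energy (low modes after Grimme, at 298 K and 1 atm) above the separate molecules. Free energy in place of electronic energy lifts the barrier counted from the isolated molecules by 15.5 kcal/mol.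

From where is the barrier counted? Two partners allow two counts. The second count gives a barrier that comes to 36.4 kcal/mol in electronic energy above the complex of both partners. The electronic barrier is 10.7 kcal/mol higher from the complex of the two partners than from the separated molecules. Its free-energy counterpart is a barrier that comes to 37.4 kcal/mol in free energy above the two partners' complex. The potential mimics ωB97M-V in def2-TZVPD.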